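How high is the barrier for this ketone to lose carbon monoxide, and how much does that number depend on the level of theory?

Start with the bonds, in the step as drawn: `FC(F)(F)[C:2]1=[C:5](c2cccnc2)[C@@H:9]2CC[C@H:1]1[C:4]2=[O:8]>>[O+:8]#[C-:4].FC(F)(F)[C:2]1=[CH:1]CC[CH:9]=[C:5]1c1cccnc1`. Two bonds have to break, C9-C4 and C1-C4, and these are the two that hold the carbonyl carbon C4 in its bridge between C9 and C1. No new bond joins two atoms that were apart. The remaining changes are changes of order: C9-C5 rises to a double bond, C2-C1 rises to a double bond, and C5-C2 drops to a single bond. C4-O8, a double bond in the ketone, ends as the triple bond of carbon monoxide. The six-membered ring through C1, C2, C5, C9 and the two methylene carbons stays behind as a diene, with the trifluoromethyl group on C2 and the pyridine ring on C5.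

As drawn, from left to right, this step is a cheletropic loss of carbon monoxide from a cyclic ketone to a diene.

The saddle point and the minima on both sides were optimised at B3LYP-D3(BJ)/def2-SVP, and every other level here is a single point on those geometries. That leaves three open questions. How high is the saddle point at the level of the optimisation? What does each other level give for these structures? And how far does each of them stand from the value at the level of the optimisation?

For the energies, energies are given in electronic energy at B3LYP-D3(BJ)/def2-SVP in the gas phase, unless something else is named, and a barrier is counted from the reactant at its lowest located minimum. For the saddle point as optimised, the calculation finds a 35.4 kcal/mol barrier in electronic energy above the reactant at its lowest located minimum at B3LYP-D3(BJ)/def2-SVP in the gas phase. Another basis set under the same functional brings a 34.4 kcal/mol barrier in electronic energy above the reactant at its lowest located minimum at B3LYP-D3(BJ)/6-31G(d)//B3LYP-D3(BJ)/def2-SVP in the gas phase. That basis set with a different functional yields a 36.6 kcal/mol barrier in electronic energy above the reactant at its lowest located minimum at M06-2X/6-31G(d)//B3LYP-D3(BJ)/def2-SVP in the gas phase. With the basis set of the optimisation and a third functional, the result is a 42.0 kcal/mol barrier in electronic energy above the reactant at its lowest located minimum at PBE0-D3(BJ)/def2-SVP//B3LYP-D3(BJ)/def2-SVP in the gas phase. The last level has its own functional and its own basis set, and it shows a 40.5 kcal/mol barrier in electronic energy above the reactant at its lowest located minimum at ωB97X-D/def2-TZVP//B3LYP-D3(BJ)/def2-SVP in the gas phase.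

What about the products, `[C-]#[O+]` and the diene `FC(F)(F)C1=CCCC=C1c1cccnc1`? The level of the optimisation has a 12.2 kcal/mol reaction energy in electronic energy between the separate, relaxed molecules of the two sides at B3LYP-D3(BJ)/def2-SVP in the gas phase. Taking the levels in the same order, the next entry is a 12.4 kcal/mol reaction energy in electronic energy between the separate, relaxed molecules of the two sides at B3LYP-D3(BJ)/6-31G(d)//B3LYP-D3(BJ)/def2-SVP in the gas phase. After it comes a 10.4 kcal/mol reaction energy in electronic energy between the separate, relaxed molecules of the two sides at M06-2X/6-31G(d)//B3LYP-D3(BJ)/def2-SVP in the gas phase. The third functional brings a 22.7 kcal/mol reaction energy in electronic energy between the separate, relaxed molecules of the two sides at PBE0-D3(BJ)/def2-SVP//B3LYP-D3(BJ)/def2-SVP in the gas phase. The last level yields a 10.6 kcal/mol reaction energy in electronic energy between the separate, relaxed molecules of the two sides at ωB97X-D/def2-TZVP//B3LYP-D3(BJ)/def2-SVP in the gas phase.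

Now return to the barrier and take each level in turn against the level of the optimisation. For the other basis set, set against B3LYP-D3(BJ)/def2-SVP, B3LYP-D3(BJ)/6-31G(d)//B3LYP-D3(BJ)/def2-SVP lowers the barrier, counted from the reactant at its lowest located minimum, by 1.1 kcal/mol, both in electronic energy in the gas phase. With the second functional on that basis set, set against B3LYP-D3(BJ)/def2-SVP, M06-2X/6-31G(d)//B3LYP-D3(BJ)/def2-SVP raises the barrier, counted from the reactant at its lowest located minimum, by 1.2 kcal/mol, both in electronic energy in the gas phase. For the third functional, set against B3LYP-D3(BJ)/def2-SVP, PBE0-D3(BJ)/def2-SVP//B3LYP-D3(BJ)/def2-SVP raises the barrier, counted from the reactant at its lowest located minimum, by 6.6 kcal/mol, both in electronic energy in the gas phase. For the last of the levels, set against B3LYP-D3(BJ)/def2-SVP, ωB97X-D/def2-TZVP//B3LYP-D3(BJ)/def2-SVP raises the barrier, counted from the reactant at its lowest located minimum, by 5.1 kcal/mol, both in electronic energy in the gas phase.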